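As drawn in `CN(C)[C@@H]1[C@@H](C=O)[C@H:8]2[CH:3]=[CH:7][C@@H:4]1[N:1]=[N:5]2>>CN(C)[C@@H]1[C@@H](C=O)[CH:8]=[CH:3][CH:7]=[CH:4]1.[N:1]#[N:5]`, a dimethylamino group sits on the ring carbon joined to C4 and a formyl group on the ring carbon joined to C8, and these two substituted carbons are bonded to each other. Each of them also carries one hydrogen. The reactant contains a ring of six carbon atoms. Going round it from the carbon bearing the formyl group, one meets C8, C3, C7, C4 and the carbon bearing the dimethylamino group. C3 and C7 share the only carbon-carbon double bond of that ring. C4 and C8 are further linked through N1 and N5, themselves joined by a double bond. In the reaction two bonds break, C4-N1 and N5-C8, and the two nitrogen atoms leave as dinitrogen, in which N1-N5 rises to a triple bond. C3-C7 drops to a single bond, and C4-C7 and C8-C3 each rise to a double bond, which gives the carbon ring a diene running from C8 to C4, with no nitrogen left on either end.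

We have computed 30 reactions of this reaction's class ourselves and counted them into a card (the numbers of one class's reactions, counted together); as drawn, each of them is a retro-Diels-Alder loss of dinitrogen from the bridged adduct of an azine and an alkene or allene; without exception they start from the adduct of 3-methyl-1,2,4,5-tetrazine, pyridazine or a 1,2,4-triazine, and a monosubstituted alkene, an (E)-1,2-disubstituted alkene, a 1,1-disubstituted alkene or a cyclopropene; their size: 13 to 15 non-hydrogen atoms in all. Measured from the minimum at the reactant end of the path, every barrier here is an electronic energy at ωB97M-V/def2-TZVP//B3LYP-D3(BJ)/def2-SVP in the gas phase. With 10.2 kcal/mol as their median, eight of ten of the card's barriers fall between 9.3 kcal/mol and 12.6 kcal/mol. With each member left out in turn, the median of the others misses its barrier by 1.1 kcal/mol on the mean and comes within two kcal/mol for 83% of them. Estimated from the other members alone, this reaction's barrier is 10.2 kcal/mol. This reaction's calculated barrier is 9.6 kcal/mol. That lies inside the span of the card's middle eight tenths. The estimate stands 0.6 kcal/mol too high, which is smaller than the 1.1 kcal/mol that the card errs by on the mean. For the two breaking bonds the card keeps two counts: one of the shorter and one of the longer in each reaction; at the saddle point, the shorter breaking bond (C4-N1 here): between 1.77 Å and 1.81 Å in eight of ten of the card's reactions, 1.80 Å by the card's estimate, 1.80 Å in the calculation; the longer breaking bond (N5-C8 here): between 1.83 Å and 1.88 Å in eight of ten of the card's reactions, 1.84 Å by the card's estimate, 1.83 Å in the calculation.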